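For the step `O=[C:4]=[CH:3]/[CH:8]=[C:2](/C1OCCO1)[CH:5]=[CH2:1]>>O=[C:4]1[CH2:1][CH:5]=[C:2](C2OCCO2)[CH:8]=[CH:3]1`, how high is the barrier, where on the path does the transition state lie, and how does the new bond between the two chain ends develop along the way?

One bond has to be made, C4-C1, and no bond has to be broken outright. All the other changes are changes of order. In the drawn structures, C4-C3, C8-C2 and C5-C1 each drop to a single bond, while C3-C8 and C2-C5 each rise to a double bond.

Read the reactant as an open chain of carbon atoms: C4, C3, C8, C2, C5, C1. C4 is the ketene carbon that carries the oxygen, and C1 is the methylene end, so joining these two atoms closes a ring. Around that ring the atoms run C4, C1, C5, C2, C8, C3. C3 is the neighbour of C4, and C8 and C5 flank C2, which carries the cyclic acetal. The product as drawn holds a six-membered ring of carbon atoms. In it C4 keeps its oxygen and stands between C1 and C3, and the two ring double bonds are C3-C8 and C2-C5. No hydrogen moves: C1 is a methylene group on both sides, and C3, C8 and C5 each carry one hydrogen on both sides. The acetal stays on C2, and none of its own bonds changes.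

The step drawn here, read from left to right, is a six-electron ring closure of a dienylketene to a cyclohexa-2,4-dienone. The path runs in one stage.

What the structures leave open is how the energy and the new bond run along that path. The bond to watch is C4-C1, through its length and its bond order, and by bond order is meant the Wiberg bond order in the IAO basis. The energies need their convention too. Unless something else is named, an energy here is an electronic energy at B3LYP-D3(BJ)/def2-SVP in the gas phase, and a barrier is counted from the minimum at the reactant end of the path.

The place to look on the way up is the pair C4 and C1. On the computed path, 24% into the stretch of the path in which the bonds change, the electronic energy at B3LYP-D3(BJ)/def2-SVP in the gas phase stands at 5.6 kcal/mol above the minimum at the reactant end of the path; C4-C1 is 2.35 Å long (bond order 0.16).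

Where on the path does the transition state lie? The transition state comes at 39% of the stretch of the path in which the bonds change. And how does it stand when judged by the bond changes? Judged by how far the bond changes have come, the transition state is early.

How high does it lie? In the calculation the climb to it comes out as a 6.7 kcal/mol barrier in electronic energy above the minimum at the reactant end of the path at B3LYP-D3(BJ)/def2-SVP in the gas phase, set beside a 10.3 kcal/mol barrier in electronic energy above the minimum at the reactant end of the path at ωB97M-V/def2-TZVP//B3LYP-D3(BJ)/def2-SVP in the gas phase.

At what place on the path is the new bond half changed? C4-C1 is half changed at 55% of the stretch of the path in which the bonds change.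

Past the transition state, the pair C4 and C1 is the thing to look at once more. The calculation finds that 95% into the stretch of the path in which the bonds change, the electronic energy at B3LYP-D3(BJ)/def2-SVP in the gas phase stands at 19.3 kcal/mol below the minimum at the reactant end of the path; C4-C1 is 1.66 Å long (bond order 0.90).

In the calculation, at 95% of that stretch the path is not yet at its end: the energy there lies 9.9 kcal/mol above the minimum at the product end of the path. The step as a whole has a reaction energy of -29.2 kcal/mol in electronic energy between the minima at the two ends of the path at B3LYP-D3(BJ)/def2-SVP in the gas phase.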